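`FC(F)(F)[C:9]([CH:8]=[C:4]=[O:10])=[O:2].[CH2:6]=[O:7]`

Note to self on this pair: the group on C9 is the one difference. The trifluoromethyl member starts from `O=C=CC(=O)C(F)(F)F`, the ethoxycarbonyl member from `CCOC(=O)C(=O)C=C=O`, and both meet formaldehyde, `C=O`. With labels, the first reaction reads `FC(F)(F)[C:9]([CH:8]=[C:4]=[O:10])=[O:2].[CH2:6]=[O:7]>>FC(F)(F)[C:9]1=[CH:8][C:4](=[O:10])[O:7][CH2:6][O:2]1`. C9 forms no new bond. It stands next to O2, and O2 takes the new bond to C6, while C4, two atoms along the chain from C9, takes the new bond to O7. So the varied group hangs on a neighbour of O2 and sits further off from C4. As drawn, C9-C8 rises to a double bond, O2-C9 drops to a single bond, C8-C4 drops to a single bond and C6-O7 drops to a single bond. The product `O=C1C=C(C(F)(F)F)OCO1` holds a six-membered ring.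

The forecaster pictured O7 attacking C4 as the nucleophile, with negative charge building up on O2. It reasoned that the ethoxycarbonyl group could help that charge only through a moderate inductive pull. The forecaster expected the trifluoromethyl group to stabilize the charge more effectively from its place on C9 and to make C4 more electrophilic. It concluded that the trifluoromethyl member would have the lower barrier, and it guessed a size for the gap.

What follows is electronic energy at ωB97M-V/def2-TZVP on geometries from B3LYP-D3(BJ)/def2-SVP in the gas phase wherever nothing else is named, with each barrier counted from the separated molecules. The blind forecast that the trifluoromethyl member would have the lower barrier holds: the barrier in electronic energy above the separated molecules at ωB97M-V/def2-TZVP//B3LYP-D3(BJ)/def2-SVP in the gas phase for the ethoxycarbonyl member, 4.9 kcal/mol, is higher than that for the trifluoromethyl member, 2.3 kcal/mol. The blind forecast of 2.5 kcal/mol for the gap by which the trifluoromethyl member would lie below the other, both barriers taken in electronic energy above the separated molecules at ωB97M-V/def2-TZVP//B3LYP-D3(BJ)/def2-SVP in the gas phase, came out 0.1 kcal/mol too small, which counts as a hit. In the calculation, the barrier in electronic energy above the separated molecules at ωB97M-V/def2-TZVP//B3LYP-D3(BJ)/def2-SVP in the gas phase of the ethoxycarbonyl member lies 2.6 kcal/mol above that of the trifluoromethyl member.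

Now the transition states, starting from the varied position. C9 stands next to O2. The bond to ask about next is O2-C6. O2-C6 at the transition state of the trifluoromethyl member, 2.25 Å, is longer than that bond at the transition state of the ethoxycarbonyl member, 2.18 Å. Then C4-O7, the other new bond. The bond orders are of Wiberg's kind, in the IAO basis, at B3LYP-D3(BJ)/def2-SVP. The two members are about the same in the C4-O7 distance and the mean share of their change in bond order that the two forming bonds have made, all at the transition state. Now the two new bonds within each member. O2-C6 at the transition state of the trifluoromethyl member, 2.25 Å, is longer than C4-O7, 2.13 Å, and C4-O7 at the transition state of the ethoxycarbonyl member, 2.11 Å, is shorter than O2-C6, 2.18 Å.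

How evenly do the two new bonds change? The synchronicity at the transition state of the trifluoromethyl member, 0.85, is smaller than that at the transition state of the ethoxycarbonyl member, 0.94. On the position along the path, the transition state is early in both members. Then the far end of the step. The reaction energy in electronic energy between the separate, relaxed molecules of the two sides at ωB97M-V/def2-TZVP//B3LYP-D3(BJ)/def2-SVP in the gas phase for the trifluoromethyl member, -34.1 kcal/mol, is lower than that for the ethoxycarbonyl member, -32.3 kcal/mol. One more pair of barriers belongs in these notes. The barrier in electronic energy above the separated molecules at B3LYP-D3(BJ)/def2-SVP in the gas phase for the trifluoromethyl member, -3.1 kcal/mol, is lower than that for the ethoxycarbonyl member, -0.4 kcal/mol.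

Does the O2-C6 distance at the transition state go along with the barrier in this pair?

In this pair the lower barrier in electronic energy above the separated molecules at ωB97M-V/def2-TZVP//B3LYP-D3(BJ)/def2-SVP in the gas phase goes with the longer O2-C6 distance at the transition state.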